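`C[C@H:1]1[CH2:8][C:9](c2ccc(C(F)(F)F)cc2)=[N:6]1`

One bond has to be broken here, C8-C1, and no bond has to be made between atoms that start out apart. In the same step C8-C9 rises to a double bond, N6-C1 rises to a double bond, and C9-N6 drops to a single bond. The whole change, with the reacting atoms labelled, is `C[C@H:1]1[CH2:8][C:9](c2ccc(C(F)(F)F)cc2)=[N:6]1>>C/[CH:1]=[N:6]\[C:9](c1ccc(C(F)(F)F)cc1)=[CH2:8]`.

The starting material is `C[C@H]1CC(c2ccc(C(F)(F)F)cc2)=N1`, a four-membered ring of three carbons and one nitrogen, with a carbon-nitrogen double bond inside the ring. Labelled, it is `C[C@H:1]1[CH2:8][C:9](c2ccc(C(F)(F)F)cc2)=[N:6]1`. Walk round the ring. C1 is joined to N6 and C8, carries a methyl group and a hydrogen, and is the one stereocentre of the molecule as drawn. C8 is a methylene group between C1 and C9. C9 is double-bonded to N6 and bears a phenyl ring, which has a trifluoromethyl group in the para position. N6 carries no substituent; its two neighbours are C1 and C9.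

The product is `[CH2:8]=[C:9](/[N:6]=[CH:1]\C)c1ccc(C(F)(F)F)cc1`, an open chain. Read it from the methyl end. The methyl group stays on C1, which keeps its one hydrogen and is now double-bonded to N6. N6 is singly bonded to C9. The substituted phenyl ring stays on C9, which is double-bonded to C8, and C8 is now a terminal methylene group. The aryl group therefore ends up on the inner carbon of a carbon-carbon double bond, right next to the nitrogen. The stereocentre at C1 is gone. In its place the double bond between C1 and N6 is drawn with the methyl group and C9 on the same side. Count it off: one ring in, one open chain with two double bonds out.

As drawn, this reaction is a four-electron ring opening of a 1-azetine; a card of that class is counted over 35 such reactions that we have computed ourselves, each with a path that joins its two ends; all of them are computed here along the path that forms the new stereogenic double bond in the (Z) form, start from a 2-methoxy-1-azetine with a group at position 4, a 2-phenyl-1-azetine with a group at position 4, a 4-methyl-1-azetine with a group at position 2 or a 1-azetine with a group at position 3, and have 11 to 15 non-hydrogen atoms in all. The level is ωB97M-V/def2-TZVP//B3LYP-D3(BJ)/def2-SVP in the gas phase, the energies are electronic, and a barrier counts from the minimum at the reactant end of the path. On the card the middle eight tenths of the barriers run from 37.4 kcal/mol to 43.8 kcal/mol, around a median of 41.9 kcal/mol. With each member left out in turn, the median of the others misses its barrier by 1.8 kcal/mol on the mean and comes within two kcal/mol for 69% of them. Made without this reaction, the estimate is 42.0 kcal/mol. Calculated, the barrier is 41.6 kcal/mol. Among the card's barriers this one lies inside the span that holds eight of ten. The estimate missed by 0.4 kcal/mol, too high; that is smaller than the card's mean error of 1.8 kcal/mol. At the saddle point, C8-C1 measures 2.15 Å to 2.23 Å in eight of ten of the card's reactions, 2.16 Å by the card's estimate and 2.16 Å in the calculation. By how far its bonds have changed, this is a central transition state.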